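`CC(=O)N[C:7](=[CH2:1])[CH2:5][CH2:3][C:2](NC(C)=O)=[CH2:9]`

We begin with the ring of six reacting atoms, C1, C7, C5, C3, C2 and C9, in this step: `CC(=O)N[C:7](=[CH2:1])[CH2:5][CH2:3][C:2](NC(C)=O)=[CH2:9]>>CC(=O)N[C:7]([CH2:1][CH2:9][C:2](NC(C)=O)=[CH2:3])=[CH2:5]`. On the left of the arrow, C1 is double-bonded to C7 and C9 is double-bonded to C2, while C5 and C3 link C7 to C2. C7 and C2 each carry the nitrogen of an amide group. In the same step, C1-C9 forms and C5-C3 breaks. C7-C5 rises to a double bond, and so does C3-C2; C1-C7 drops to a single bond, and so does C2-C9. At the saddle point, the six atoms lie roughly as in the boat form of cyclohexane.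

The step drawn here, read from left to right, is a Cope rearrangement. The molecules on the two sides of this step are the same, though atoms have changed places: the step is degenerate.

How high does the saddle point stand? And which number do we mean when we say the barrier? We need a setting for the energies. The setting, unless another is named: electronic energy, ωB97M-V/def2-TZVP//B3LYP-D3(BJ)/def2-SVP, the gas phase, with a barrier measured from the reactant at its lowest located minimum. We start from a barrier of 45.6 kcal/mol above the reactant at its lowest located minimum, in electronic energy at ωB97M-V/def2-TZVP//B3LYP-D3(BJ)/def2-SVP in the gas phase.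

Now we walk through the kinds of energy. With zero-point energy we have a barrier of 44.0 kcal/mol above the reactant at its lowest located minimum, in electronic energy with zero-point energy at ωB97M-V/def2-TZVP//B3LYP-D3(BJ)/def2-SVP in the gas phase. Enthalpy brings us to a barrier of 43.5 kcal/mol above the reactant at its lowest located minimum, in enthalpy at ωB97M-V/def2-TZVP//B3LYP-D3(BJ)/def2-SVP in the gas phase. The next stop is a barrier of 46.1 kcal/mol above the reactant at its lowest located minimum, in free energy (harmonic, 1 atm) at ωB97M-V/def2-TZVP//B3LYP-D3(BJ)/def2-SVP in the gas phase. The treatment of low modes after Grimme places each vibration's entropy between that of a harmonic oscillator and that of a free rotor, the softer the vibration the closer to the rotor, while zero-point energy and enthalpy stay harmonic. That treatment gives a barrier of 45.4 kcal/mol above the reactant at its lowest located minimum, in free energy (low modes after Grimme, 1 atm) at ωB97M-V/def2-TZVP//B3LYP-D3(BJ)/def2-SVP in the gas phase. Moving the standard state, we write a barrier of 46.1 kcal/mol above the reactant at its lowest located minimum, in free energy (harmonic, 1 M) at ωB97M-V/def2-TZVP//B3LYP-D3(BJ)/def2-SVP in the gas phase. Beside it stands a barrier of 45.4 kcal/mol above the reactant at its lowest located minimum, in free energy (low modes after Grimme, 1 M) at ωB97M-V/def2-TZVP//B3LYP-D3(BJ)/def2-SVP in the gas phase.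

Next we keep the geometries and vary the level. On the geometries optimised at B3LYP-D3(BJ)/def2-SVP, the saddle point's and those of the minima on both sides, the barrier in electronic energy above the reactant at its lowest located minimum in the gas phase comes to 39.5 kcal/mol at B3LYP-D3(BJ)/def2-SVP, 38.8 kcal/mol at B3LYP-D3(BJ)/6-31G(d), 39.7 kcal/mol at B3LYP-D3(BJ)/def2-TZVP, 45.9 kcal/mol at ωB97X-D/def2-TZVP and 45.6 kcal/mol at ωB97M-V/def2-TZVP. Against the geometry's own level, from B3LYP-D3(BJ)/def2-SVP to B3LYP-D3(BJ)/6-31G(d)//B3LYP-D3(BJ)/def2-SVP the barrier, counted from the reactant at its lowest located minimum, moves by 0.7 kcal/mol: the two values count as about the same; both barriers are in electronic energy in the gas phase. Then, from B3LYP-D3(BJ)/def2-SVP to B3LYP-D3(BJ)/def2-TZVP//B3LYP-D3(BJ)/def2-SVP the barrier, counted from the reactant at its lowest located minimum, moves by 0.2 kcal/mol: the two values count as about the same; both barriers are in electronic energy in the gas phase. And from B3LYP-D3(BJ)/def2-SVP to ωB97X-D/def2-TZVP//B3LYP-D3(BJ)/def2-SVP the barrier, counted from the reactant at its lowest located minimum, rises by 6.4 kcal/mol; both barriers are in electronic energy in the gas phase.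

Last come the continuum models. At B3LYP-D3(BJ)/def2-SVP, in electronic energy, a conductor-like polarizable continuum model of acetonitrile in place of the gas phase raises the barrier, counted from the reactant at its lowest located minimum, by 1.9 kcal/mol. Beside it, at B3LYP-D3(BJ)/def2-SVP, in electronic energy, the SMD (solvation model based on density) continuum model of acetonitrile in place of the gas phase raises the barrier, counted from the reactant at its lowest located minimum, by 2.0 kcal/mol. Turning to the other solvent, at B3LYP-D3(BJ)/def2-SVP, in electronic energy, a conductor-like polarizable continuum model of toluene in place of the gas phase moves the barrier, counted from the reactant at its lowest located minimum, by 0.9 kcal/mol: the two values count as about the same. Beside that, at B3LYP-D3(BJ)/def2-SVP, in electronic energy, the SMD (solvation model based on density) continuum model of toluene in place of the gas phase raises the barrier, counted from the reactant at its lowest located minimum, by 1.3 kcal/mol.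

Where does the step lead? We find a reaction energy of 0.0 kcal/mol between the minima at the two ends of the path, in electronic energy at B3LYP-D3(BJ)/def2-SVP in the gas phase. We also find a reaction energy of 0.0 kcal/mol between the minima at the two ends of the path, in electronic energy at ωB97M-V/def2-TZVP//B3LYP-D3(BJ)/def2-SVP in the gas phase.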